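Study notes: one ylide, one alkyne, two ways to join them. Both paths start from the same structures, the azomethine ylide `C/[N+:5]([CH2-:4])=[CH:2]/[C:7](C)=[O:8]` and the alkyne `FC(F)(F)OC[C:6]#[CH:9]`. Reading the ylide along its reacting atoms: C4 is a methylene end with the formal minus charge, N5 carries the formal plus charge and a methyl group, and C2 is double-bonded to N5 and carries the acetyl group through C7, with O8 as the carbonyl oxygen. Reading the alkyne the same way: C6 carries the trifluoromethoxymethyl chain, C9 carries only its hydrogen, and the triple bond C6-C9 joins them.

The ylide brings two carbon ends, the alkyne brings two carbon ends, and each ylide end has to find one alkyne end. That leaves two pairings, and all that differs between them is which end goes with which.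

The substituted carbon at substituted carbon path joins the acetyl-bearing C2 to the chain-bearing C6, and the methylene end C4 to C9: `C/[N+:5]([CH2-:4])=[CH:2]/[C:7](C)=[O:8].FC(F)(F)OC[C:6]#[CH:9]>>C[N:5]1[CH2:4][CH:9]=[C:6](COC(F)(F)F)[C@H:2]1[C:7](C)=[O:8]`. Here C2-C6 forms and C4-C9 forms. The substituted carbon at unsubstituted carbon path swaps the partners: `C/[N+:5]([CH2-:4])=[CH:2]/[C:7](C)=[O:8].FC(F)(F)OC[C:6]#[CH:9]>>C[N:5]1[CH2:4][C:6](COC(F)(F)F)=[CH:9][C@@H:2]1[C:7](C)=[O:8]`. There C2-C9 forms and C4-C6 forms. On either path C6-C9 stays in the product as a double bond, and C2-N5 drops from a double to a single bond.

Each product is a five-membered ring holding one nitrogen and one carbon-carbon double bond. The two products are `CC(=O)[C@@H]1C(COC(F)(F)F)=CCN1C` and `CC(=O)[C@H]1C=C(COC(F)(F)F)CN1C`: in the one, the chain sits on the ring carbon next to the acetyl-bearing carbon; in the other, on the ring carbon next to the methylene.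

Open questions, then. How long is each forming bond at each transition state? How high is each barrier? Does one pairing come out ahead on the barrier, or do the two stay together? Do the two products differ in reaction energy?

Shape word at both transition states: the acetyl carbonyl group is s-cis to the reacting C2-N5 double bond.

Take the substituted carbon at substituted carbon path up to its transition state. C4-C9 at the transition state of the substituted carbon at substituted carbon path, 2.25 Å, is shorter than C2-C6, 2.60 Å. By bond order is meant the Wiberg bond order in the IAO basis, at B3LYP-D3(BJ)/def2-SVP. How far have the two forming bonds come here? On average the two forming bonds stand at 23% of their change in bond order at the transition state of the substituted carbon at substituted carbon path.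

Now the same walk along the substituted carbon at unsubstituted carbon path, with C2 heading for C9 and C4 heading for C6. C2-C9 at the transition state of the substituted carbon at unsubstituted carbon path, 2.46 Å, is longer than C4-C6, 2.36 Å. How far have these two bonds come? On average the two forming bonds stand at 23% of their change in bond order at the transition state of the substituted carbon at unsubstituted carbon path.

Energies come in at this point. Energies are given in electronic energy at ωB97M-V/def2-TZVP//B3LYP-D3(BJ)/def2-SVP in the gas phase and a barrier is counted from the separated molecules, unless something else is named. Next, the barrier on each path. The barrier in electronic energy above the separated molecules at ωB97M-V/def2-TZVP//B3LYP-D3(BJ)/def2-SVP in the gas phase on the substituted carbon at unsubstituted carbon path, 2.6 kcal/mol, and that on the substituted carbon at substituted carbon path, 3.2 kcal/mol, are about the same. The gap between the two gets its own line: the barrier in electronic energy above the separated molecules at ωB97M-V/def2-TZVP//B3LYP-D3(BJ)/def2-SVP in the gas phase of the substituted carbon at substituted carbon path and that of the substituted carbon at unsubstituted carbon path lie 0.6 kcal/mol apart, which counts as about the same. And the verdict on the fork: the substituted carbon at unsubstituted carbon path and the substituted carbon at substituted carbon path lie too close to name a winner.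

The products were the other open question. The reaction energy in electronic energy between the separate, relaxed molecules of the two sides at ωB97M-V/def2-TZVP//B3LYP-D3(BJ)/def2-SVP in the gas phase on the substituted carbon at unsubstituted carbon path, -74.7 kcal/mol, and that on the substituted carbon at substituted carbon path, -75.2 kcal/mol, are about the same.

What sets the two transition states apart? One question at a time. Where on the path do they stand? The transition state is early in both paths. Do the two forming bonds keep pace with each other to the same degree on both paths? The synchronicity at the transition state of the substituted carbon at substituted carbon path, 0.74, is smaller than that at the transition state of the substituted carbon at unsubstituted carbon path, 0.93. For the swapped pairing, the pair of forming bonds gets a line of its own. C4-C6 and C2-C9 are about equally far along at the transition state of the substituted carbon at unsubstituted carbon path.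

Last comes one more pair of barriers. The barrier in electronic energy above the separated molecules at B3LYP-D3(BJ)/def2-SVP in the gas phase on the substituted carbon at unsubstituted carbon path, -1.4 kcal/mol, and that on the substituted carbon at substituted carbon path, -0.4 kcal/mol, are about the same.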